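Bonds to make and bonds to break, by atom label, start from the drawing: `COC(=O)[N-:8][N+:7](C)=[CH2:5].COB(OC)[C:9]#[CH:2]>>COB(OC)[C:9]1=[CH:2][CH2:5][N:7](C)[N:8]1C(=O)OC`. The step drawn here, read from left to right, is a 1,3-dipolar cycloaddition of an azomethine imine to an alkyne. C5-C2 is a new bond that joins the methylene end of the dipole to the hydrogen-bearing alkyne carbon. N8-C9 is a new bond that joins the carbamate nitrogen to the boron-bearing alkyne carbon. C5-N7 drops to a single bond, and the C2-C9 triple bond drops to a double bond. No pair of atoms bonded on the left ends up apart on the right. One reactant, `[CH2:5]=[N+:7](C)[N-:8]C(=O)OC`, is an open-chain species with formal charges on two neighbouring nitrogens: N7 is positive and N8 is negative. C5 carries two hydrogens. N7 also holds a methyl group, and N8 holds a methoxycarbonyl group. The other reactant, `[CH:2]#[C:9]B(OC)OC`, is a terminal alkyne. C2 is its end carbon and holds one hydrogen. C9 holds the dimethoxyboryl group, with boron attached directly to the alkyne carbon. The right side is one molecule, `COB(OC)C1=CCN(C)N1C(=O)OC`. It contains a five-membered ring with two neighbouring nitrogens and one carbon-carbon double bond, and the dimethoxyboryl group stands on a carbon of that double bond. The formal charges of the left side are gone from this drawing. Throughout this class two molecules become one; for both reaction energies the reactant side's energy is taken off the product side's: a difference between the separate, relaxed molecules of the two sides; the level is B3LYP-D3(BJ)/def2-SVP in the gas phase, for geometries and harmonic frequencies too; each species counts as an ideal gas at 1 atm, 298.15 K. For this step the calculation gives a reaction energy of -65.3 kcal/mol in electronic energy and of -47.8 kcal/mol in free energy: its correction is +17.5 kcal/mol. Two molecules end as one, so free motion has turned into vibration: the entropy term alone comes to +14.4 kcal/mol; the remaining +3.1 kcal/mol of the correction comes from zero-point energy and thermal enthalpy. Class aside, over 22,021 computed steps in which two molecules become one, none larger than 28 non-hydrogen atoms, +18.1 kcal/mol is the median correction, and from +16.1 kcal/mol to +19.7 kcal/mol lie four in five; for a step whose class is not counted, that gives: electronic reaction energy plus 18.1 kcal/mol, margin 2.0 kcal/mol. That margin comes from the classes counted, most of them cycloadditions, and does not hold for every class: many steps that join two molecules add only about 15 kcal/mol. Counting this class alone, 137 steps give a median correction of +18.1 kcal/mol, four in five between +16.6 kcal/mol and +19.4 kcal/mol; this step's own correction lies inside that range. With the class known, add 18.1 kcal/mol to a further step's electronic reaction energy to get the one in free energy, with a margin of 1.5 kcal/mol, as far as that range reaches from the median; what the margin covers is the correction's spread, not the error of a reaction energy. For this step the count of molecules alone leads to -47.2 kcal/mol, the calculation to -47.8 kcal/mol: a gap of 0.6 kcal/mol, inside the count's margin of 2.0 kcal/mol. With the class known, -65.3 kcal/mol plus 18.1 kcal/mol comes to -47.2 kcal/mol, which leaves 0.6 kcal/mol to the computed -47.8 kcal/mol, inside the class's margin of 1.5 kcal/mol; on this step neither rule is the closer.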